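`Cl/[CH:9]=[CH:7]/[CH:6]=[CH2:8].CC(C)C(=O)[CH:3]=[CH2:1]`

Two new bonds have to be made, C8-C1 and C9-C3, in `Cl/[CH:9]=[CH:7]/[CH:6]=[CH2:8].CC(C)C(=O)[CH:3]=[CH2:1]>>CC(C)C(=O)[C@H:3]1[C@@H:9](Cl)[CH:7]=[CH:6][CH2:8][CH2:1]1`. The double bonds C7-C9, C8-C6 and C1-C3 each drop to a single bond, and C6-C7 rises to a double bond. The product carries a six-membered ring as drawn, with the chlorine on C9 and the carbonyl group on C3. The step drawn here, read from left to right, is a Diels-Alder reaction.

The saddle point of this step is endo, with the ketone's carbonyl group s-cis to the reacting C1-C3 double bond, and its reacting atoms form a ring of six atoms. It and the minima on both sides were optimised at B3LYP-D3(BJ)/def2-SVP; every other level below is a single point on those geometries. What barrier and what reaction energy belong to the level of the optimisation? Here the level is B3LYP-D3(BJ)/def2-SVP in the gas phase, energies are told in electronic energy and a barrier is measured from the separated molecules, save where something else is named. The climb to the saddle point comes out as a 6.4 kcal/mol barrier above the separated molecules, in electronic energy at B3LYP-D3(BJ)/def2-SVP in the gas phase. For the step as a whole, the calculation has a reaction energy of -47.4 kcal/mol between the separate, relaxed molecules of the two sides, in electronic energy at B3LYP-D3(BJ)/def2-SVP in the gas phase.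

What does the barrier come to once the dispersion term is left out of the energy? The computed value is an 18.0 kcal/mol barrier above the separated molecules, in electronic energy at B3LYP/def2-SVP//B3LYP-D3(BJ)/def2-SVP in the gas phase. The step as a whole carries a reaction energy of -37.4 kcal/mol between the separate, relaxed molecules of the two sides, in electronic energy at B3LYP/def2-SVP//B3LYP-D3(BJ)/def2-SVP in the gas phase. At B3LYP-D3(BJ)/def2-SVP, in electronic energy, the D3(BJ) dispersion term lowers the barrier, counted from the separated molecules, by 11.6 kcal/mol.

What happens when the basis set alone changes? Two levels answer this. One of them yields a 7.2 kcal/mol barrier above the separated molecules, in electronic energy at B3LYP-D3(BJ)/6-31G(d)//B3LYP-D3(BJ)/def2-SVP in the gas phase. Beside it stands a reaction energy of -46.5 kcal/mol between the separate, relaxed molecules of the two sides, in electronic energy at B3LYP-D3(BJ)/6-31G(d)//B3LYP-D3(BJ)/def2-SVP in the gas phase. As for the shift, going from B3LYP-D3(BJ)/def2-SVP to B3LYP-D3(BJ)/6-31G(d)//B3LYP-D3(BJ)/def2-SVP, in electronic energy in the gas phase, moves the barrier, counted from the separated molecules, by 0.8 kcal/mol: the two values count as about the same. The other yields an 11.1 kcal/mol barrier above the separated molecules, in electronic energy at B3LYP-D3(BJ)/def2-TZVP//B3LYP-D3(BJ)/def2-SVP in the gas phase. Its companion for the whole step is a reaction energy of -39.0 kcal/mol between the separate, relaxed molecules of the two sides, in electronic energy at B3LYP-D3(BJ)/def2-TZVP//B3LYP-D3(BJ)/def2-SVP in the gas phase. Set against the level of the optimisation, going from B3LYP-D3(BJ)/def2-SVP to B3LYP-D3(BJ)/def2-TZVP//B3LYP-D3(BJ)/def2-SVP, in electronic energy in the gas phase, raises the barrier, counted from the separated molecules, by 4.7 kcal/mol.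

And with another functional in place of the one used so far? Two levels remain. The first brings a 10.5 kcal/mol barrier above the separated molecules, in electronic energy at M06-2X/6-31G(d)//B3LYP-D3(BJ)/def2-SVP in the gas phase. For the whole step it brings a reaction energy of -51.3 kcal/mol between the separate, relaxed molecules of the two sides, in electronic energy at M06-2X/6-31G(d)//B3LYP-D3(BJ)/def2-SVP in the gas phase. As a shift, going from B3LYP-D3(BJ)/def2-SVP to M06-2X/6-31G(d)//B3LYP-D3(BJ)/def2-SVP, in electronic energy in the gas phase, raises the barrier, counted from the separated molecules, by 4.1 kcal/mol. The second brings an 11.2 kcal/mol barrier above the separated molecules, in electronic energy at ωB97X-D/def2-SVP//B3LYP-D3(BJ)/def2-SVP in the gas phase. The whole step then stands at a reaction energy of -53.8 kcal/mol between the separate, relaxed molecules of the two sides, in electronic energy at ωB97X-D/def2-SVP//B3LYP-D3(BJ)/def2-SVP in the gas phase. Here the shift is this: going from B3LYP-D3(BJ)/def2-SVP to ωB97X-D/def2-SVP//B3LYP-D3(BJ)/def2-SVP, in electronic energy in the gas phase, raises the barrier, counted from the separated molecules, by 4.8 kcal/mol.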